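`CC(=O)N(C)[C:7]1=[CH:8][CH:6]=[CH:5][C@H:9]1[SiH:2](C)C`

Two bonds have to change: Si2-C7 has to be made and Si2-C9 has to be broken. The reaction as drawn is `CC(=O)N(C)[C:7]1=[CH:8][CH:6]=[CH:5][C@H:9]1[SiH:2](C)C>>CC(=O)N(C)[C@:7]1([SiH:2](C)C)[CH:8]=[CH:6][CH:5]=[CH:9]1`. The step drawn here, read from left to right, is a [1,5]-sigmatropic shift of a silyl group around a cyclopentadiene ring.

In the reactant, the five-membered ring runs C7, C8, C6, C5, C9 and back to C7. C9 carries the silyl group and one hydrogen, and C7 carries the amide nitrogen, which also bears a methyl group and an acetyl group. The silicon holds one hydrogen and two methyl groups, and these stay on it from one side of the reaction to the other. C7 and C9 are neighbours in the ring, so the silyl group has to pass from one ring carbon to the next. The ring double bonds in the reactant are C7-C8 and C6-C5. In the product C7 carries both the amide nitrogen and the silyl group, and C9 is left with its hydrogen. C7-C8 drops to a single bond and C6-C5 drops to a single bond. C9-C5 rises to a double bond and C8-C6 rises to a double bond. C8, C6, C5 and C9 each hold one hydrogen in the product.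

What follows is electronic energy at B3LYP-D3(BJ)/def2-SVP in the gas phase wherever nothing else is named, with each barrier counted from the minimum at the reactant end of the path. The charges are IAO charges and the bond orders are of Wiberg's kind, in the IAO basis. The two distances to watch are those from Si2 to its two ring carbons, C7 and C9. At 1% of the stretch of the path in which the bonds change the electronic energy at B3LYP-D3(BJ)/def2-SVP in the gas phase is 2.3 kcal/mol above the minimum at the reactant end of the path, with Si2-C7 at 2.63 Å (bond order 0.06), Si2-C9 at 1.96 Å (0.72).

Where does the transition state lie on that stretch? The transition state comes at 60% of the stretch of the path in which the bonds change. Judged by how far the bond changes have come, the transition state is late.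

How high is the pass for the silyl group? The calculation gives a 17.0 kcal/mol barrier in electronic energy above the minimum at the reactant end of the path at B3LYP-D3(BJ)/def2-SVP in the gas phase. Beside it stands a 15.1 kcal/mol barrier in electronic energy above the minimum at the reactant end of the path at ωB97M-V/def2-TZVP//B3LYP-D3(BJ)/def2-SVP in the gas phase.

Do Si2-C9 and Si2-C7 change one after the other, or at once? Along the path Si2-C9 and Si2-C7 change together. Along the path the bonds change in one stage.

Where does each of the two bonds reach the middle of its change? Si2-C9 reaches half of its change at 52% of the stretch of the path in which the bonds change, and Si2-C7 reaches half of its change at 56% of that stretch.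

Then look again at silicon between C7 and C9. At 99% of the stretch of the path in which the bonds change the electronic energy at B3LYP-D3(BJ)/def2-SVP in the gas phase is 12.3 kcal/mol above the minimum at the reactant end of the path, with Si2-C7 at 2.02 Å (bond order 0.68), Si2-C9 at 2.65 Å (0.07).

The point at 99% of that stretch is not the path's end: its energy stands 3.5 kcal/mol above the minimum at the product end of the path. For the whole step the calculation finds an 8.8 kcal/mol reaction energy in electronic energy between the minima at the two ends of the path at B3LYP-D3(BJ)/def2-SVP in the gas phase.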